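The forecaster's first look fell on this drawing: `CCOC(C)(C)[C:1]#[CH:6].C[BH:4]C>>CCOC(C)(C)/[CH:1]=[CH:6]/[B:4](C)C`. The forecaster thought first of one cyclic event in which the boron-hydrogen bond would meet the carbon-carbon triple bond.

As drawn, from left to right, this step is a hydroboration of an alkyne by a free monomeric borane, boron and hydrogen adding to one side over four centres.

Which atoms are involved? Partner A is `[CH:6]#[C:1]C(C)(C)OCC`, which bears C1 and C6, and partner B is `C[BH:4]C`, which bears B4 and H4. The drawing can be read directly. Boron ends on the terminal carbon C6, and H4 ends on C1, the carbon that carries the quaternary centre with its ether oxygen. C6-B4 forms, C1-H4 forms and B4-H4 breaks, while the triple bond between C1 and C6 becomes a double bond.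

Where on the path should the saddle point lie? The forecaster reasoned that the step should release much energy because a strong carbon-boron bond and a carbon-hydrogen bond would replace a weaker boron-hydrogen bond and a pi bond. The transition state should therefore sit early.

How high should the climb be? The forecaster judged partner B a weaker Lewis acid than the parent borane. It reasoned its way from that to a figure for the barrier above the complex.

What should the changing bonds look like at the top? The forecaster pictured the empty orbital on boron engaging the pi bond first. The bond from boron to C6 should then be somewhat longer than a completed bond. The boron-hydrogen bond should be stretched beyond its normal value, with the hydride transfer expected to lag.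

Now to the energies. Barriers are counted from the complex of the two partners; unless something else is named they are given in electronic energy, in the gas phase, at PBE0-D3(BJ)/def2-TZVP//B3LYP-D3(BJ)/def2-SVP. For the whole step the calculation has a -51.6 kcal/mol reaction energy in electronic energy between the minima at the two ends of the path at PBE0-D3(BJ)/def2-TZVP//B3LYP-D3(BJ)/def2-SVP in the gas phase. The climb itself comes out as a barrier of 0.0 kcal/mol in electronic energy above the complex of the two partners at PBE0-D3(BJ)/def2-TZVP//B3LYP-D3(BJ)/def2-SVP in the gas phase. The blind forecast of 9.0 kcal/mol for the barrier in electronic energy above the complex of the two partners at PBE0-D3(BJ)/def2-TZVP//B3LYP-D3(BJ)/def2-SVP in the gas phase came out 9.0 kcal/mol too high.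

What does the saddle point look like? It carries a single imaginary frequency of 183i cm-1. Boron stands toward the terminal carbon with C6-B4 measuring 1.86 Å at the transition state. The forecast of 1.70 Å for C6-B4 came out 0.16 Å too short. The finished bond has C6-B4 measuring 1.56 Å at the product end of the path.

The bond that breaks opens with B4-H4 measuring 1.21 Å at the reactant end of the path, and the saddle point has B4-H4 measuring 1.23 Å at the transition state. The forecast of 1.32 Å for B4-H4 came out 0.09 Å too long, which counts as a hit. The hydrogen's new partner shows C1-H4 measuring 1.99 Å, and then comes C1-H4 measuring 1.10 Å at the product end of the path.

Which way does charge move between the partners? Bond orders are Wiberg bond orders in the IAO basis and charges are IAO charges, at B3LYP-D3(BJ)/def2-SVP. For the orbitals, the gap from the HOMO of partner A to the LUMO of partner B at B3LYP-D3(BJ)/def2-SVP, 6.4 eV, is smaller than the gap from the HOMO of partner B to the LUMO of partner A at B3LYP-D3(BJ)/def2-SVP, 9.2 eV. In the optimised structure, partner A has given up 0.26 e of charge at the transition state, and partner B has taken up 0.26 e of charge at the transition state.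

Which partner pays for reaching the saddle shape? The electronic distortion energy of partner A at B3LYP-D3(BJ)/def2-SVP in the gas phase, 4.1 kcal/mol, is smaller than that of partner B, 16.1 kcal/mol. Against that stands an electronic interaction energy of -22.1 kcal/mol between the two distorted partners at the transition state at B3LYP-D3(BJ)/def2-SVP in the gas phase.

What moves in the imaginary mode? C1-H4 makes up 70% of the stretching of the three forming and breaking bonds in the imaginary mode, and C6-B4 makes up 30% of the stretching of the three forming and breaking bonds in the imaginary mode.

How far has each bond come? The three bonds carry a C6-B4 bond order of 0.46 at the transition state, a C1-H4 bond order of 0.07 and a B4-H4 bond order of 0.83. The link between the two carbons keeps a C6-C1 bond order of 2.40. C6-B4 stands at 41% of its change in bond order; C1-H4 stands at 7% of its change in bond order; B4-H4 stands at 14% of its change in bond order. On average the three forming and breaking bonds stand at 21% of their change in bond order. As to where the saddle point lies on the path, the blind forecast that the transition state would be early holds: the saddle point is early.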